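Start with what you can read off the drawing, `[H]/[N:7]=[CH:5]\N.O=[C:3](O)[NH2:8]>>N[CH:5]([NH:7][C:3](=O)O)[NH2:8]`: the two molecules on the left are formamidine and carbamic acid. In formamidine, C5 carries one hydrogen and an amino group and is double-bonded to N7, which carries one hydrogen. In carbamic acid, C3 carries a carbonyl oxygen, a hydroxyl group and the amino nitrogen N8. Notice that C5 already has two nitrogen neighbours, while C3 has two oxygen neighbours beside N8. The steps of one class all share one pattern of changing bonds between the same elements; in this step two carbon-nitrogen bonds form, a carbon-nitrogen bond breaks and a carbon-nitrogen double bond becomes a single bond; the members are steps that start from two molecules, taken from a public data set and computed anew. In the steps of one class the same bonds change and the same ones share an atom; the members have at most 10 non-hydrogen atoms.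

What does each reacting atom do, then? N8 is bonded to C3 in the acid and to C5 in the product: C3-N8 breaks and C5-N8 forms. And what does C3 bond to in place of N8? It bonds to N7 of the other molecule: N7-C3 forms. C5-N7 drops to a single bond. Which atoms make up the saddle point's ring? You have C5, N7, C3 and N8, and there these reacting atoms form a ring of four atoms. What is new in the product, `N[CH:5]([NH2:8])[NH:7][C:3](=O)O`? C5 now bears three nitrogen atoms and one hydrogen, and N7 links C5 to C3, which makes the two molecules one.

The two barriers are taken from the separated molecules; one level serves throughout, B3LYP-D3(BJ)/def2-SVP, for geometries and harmonic frequencies too; free energies are for ideal gases at 1 atm each, 298.15 K; in this class two molecules meet at the saddle point. To the electronic barrier are added the changes in zero-point energy and thermal enthalpy and the entropy term, which is minus the temperature times the change in entropy. +13.9 kcal/mol: that is the correction of this step, whose barrier is 43.3 kcal/mol in electronic energy and 57.2 kcal/mol in free energy. Taken alone the entropy term amounts to +13.7 kcal/mol; joining two freely moving molecules into one unit at the saddle point trades translation and rotation for vibration. Four in five of 102 counted steps of the class show a correction from +12.0 kcal/mol to +15.1 kcal/mol, median +13.9 kcal/mol; this step's correction lies inside that range. With 13.9 kcal/mol added, the electronic barrier met the barrier in free energy within 1.9 kcal/mol in at least four of five counted steps; the same serves for a further step of the class. For this step the sum is 57.2 kcal/mol, the computed barrier 57.2 kcal/mol: a gap of 0.0 kcal/mol, inside the margin.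

How often such an estimate holds was counted on some computed cases of the class; for further cases it may hold less often.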